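The forecaster reasoned that dimethyl ether would hand both a methyl group and a hydrogen to the same nitroso nitrogen. The two reactants are `[CH3:9][O:4][CH3:6]` and `CC[N:7]=[O:5]`, and the products are `[O:4]=[CH2:9]` and `CC[N@H+:7]([O-:5])[CH3:6]`. Read off the drawn structures, two bonds form, N7-H9 and N7-C6, and two bonds break, C9-H9 and C6-O4. In the product, C9 and O4 stand as the carbonyl group of the one molecule, while N7 carries the former H9, C6, its ethyl group and O5 in the other. The reacting atoms N7, H9, C9, O4 and C6 form a ring of five atoms at the transition state.

The forecaster argued that two strong sigma bonds would have to be given up. It reasoned that the methyl carbon would have to be handed over with front-side character, because the nitrogen could not line up behind the departing oxygen while also reaching for the hydrogen. To the forecaster this forced arrangement should be very unfavourable for a methyl transfer. The forecaster judged the lone pair on the nitroso nitrogen to be only weakly nucleophilic. It thought that the charge-separated amine oxide would be costly as a product, and that the new carbonyl group would offset this only in part. From these points the forecaster concluded that the barrier should be very high.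

On the look of the transition state, the forecaster pictured the nitroso nitrogen as an electrophilic acceptor at its pi system. It reasoned that the hydrogen should leave with hydride character from the carbon next to the ether oxygen, and that this carbon would be well stabilised as a cationic centre. The forecaster expected the hydrogen to be substantially transferred at the highest point, with the methyl group caught between oxygen and nitrogen. The hydrogen should then lie closer to nitrogen than to carbon. With that, and with a costly product, the forecaster expected a late transition state.

The RGD1 data set reports no path followed from this saddle point at a DFT level; it assigned the saddle point to this reaction with a trained classifier. The saddle point and the energies are the set's: electronic energies at B3LYP-D3/TZVP in the gas phase, each side as the set optimised it, each molecule on its own. Ours, at B3LYP-D3(BJ)/def2-SVP on the set's geometries, are the bond orders (Wiberg, IAO basis) and the IAO charges.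

The hydrogen transfer is the natural place to begin with the geometry. The optimised saddle point has C9-H9 at 1.20 Å at the transition state. For this breaking bond, the forecast of 1.55 Å for C9-H9 is 0.35 Å longer than the calculated value. On the nitrogen side of the same hydrogen, the structure shows N7-H9 at 1.54 Å. The forecast of 1.20 Å for N7-H9 is 0.34 Å shorter than the calculated value. The bond orders describe the same atom: the calculation assigns a C9-H9 bond order of 0.65 and an N7-H9 bond order of 0.24. Expressed as shares, C9-H9 has made 31% of its change in bond order, and N7-H9 has made 29% of its change in bond order.

The methyl group is the other half of the ring. Its carbon sits between the two heteroatoms, with C6-O4 at 2.10 Å and N7-C6 at 2.15 Å. The corresponding bond orders are a C6-O4 bond order of 0.43 and an N7-C6 bond order of 0.38. As shares of the whole change, C6-O4 has made 56% of its change in bond order, and N7-C6 has made 40% of its change in bond order. Setting the two breaking bonds side by side, C6-O4 is further along than C9-H9 at the transition state. The two bonds that only change in order are described by a C9-O4 bond order of 1.26 at the transition state and an N7-O5 bond order of 1.67. Over the whole ring, on average the four forming and breaking bonds stand at 39% of their change in bond order. As to where the saddle point lies between the two sides, the blind forecast that the transition state would be late does not hold: the transition state is early.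

The energies come next. The two sides are separated by a reaction energy that comes to 2.3 kcal/mol. For the back reaction the data set has a reverse barrier of 68.5 kcal/mol above the separate products. In the forward direction the saddle point stands for a 70.8 kcal/mol barrier above the separate reactants. Against this number, the blind forecast of 85.0 kcal/mol for the barrier lies 14.2 kcal/mol over the calculated value.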